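Starting from `COc1ccoc1` and `C/C=C/[N+](=O)[O-]`, what barrier does each of the four cycloaddition paths show, and in what do their transition states differ?

On all four paths the reacting atoms form a ring of six atoms. Four of these atoms come from the furan, `CO[c:2]1[cH:4][cH:9]o[cH:3]1`: C3 and C9 are the two carbons bonded to the ring oxygen, C2 carries the methoxy group, and C4 is the ring carbon between C2 and C9. The other two come from `C/[CH:1]=[CH:6]/[N+](=O)[O-]`: C1 carries the methyl group, C6 carries the nitro group, and a double bond joins them.

The fork lies in how the two ends of that double bond meet C3 and C9. On the para paths, C9-C6 and C3-C1 form, as in `CO[c:2]1[cH:4][cH:9]o[cH:3]1.C/[CH:1]=[CH:6]/[N+](=O)[O-]>>CO[C:2]1=[CH:4][C@@H:9]2O[C@H:3]1[C@@H:1](C)[C@@H:6]2[N+](=O)[O-]`. On the meta paths, C9-C1 and C3-C6 form, as in `CO[c:2]1[cH:4][cH:9]o[cH:3]1.C/[CH:1]=[CH:6]/[N+](=O)[O-]>>CO[C:2]1=[CH:4][C@@H:9]2O[C@H:3]1[C@@H:6]([N+](=O)[O-])[C@@H:1]2C`. The remaining changes are shared: C4-C2 rises to a double bond, while C9-C4, C2-C3 and C6-C1 each drop to a single bond. In every product the ring oxygen bridges C3 and C9. Each pairing goes by two names, endo and exo. That makes four paths from the same two molecules: endo para, exo para, endo meta and exo meta. The endo and exo products of a pairing carry the same bonds and differ in the stereocentres at C1 and C6.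

Three questions stand open. How long are the new bonds at each transition state, and how far have they come? What barrier does each path have? Which new bond has come further on each path, and how evenly do the two proceed?

For how far a bond has come, the bond orders are of Wiberg's kind, in the IAO basis, at B3LYP-D3(BJ)/def2-SVP. The calculation finds lengths of 2.70 Å for C9-C6 and 1.90 Å for C3-C1 at the transition state of the endo para path, and the two forming bonds have made 37% of their change in bond order on average. Turning to the exo partner of that pairing, the optimised structure has lengths of 2.33 Å for C9-C6 and 1.98 Å for C3-C1 at the transition state of the exo para path, and the two forming bonds have made 42% of their change in bond order on average. In the meta pairing, the exo structure has lengths of 1.98 Å for C9-C1 and 2.26 Å for C3-C6 at the transition state of the exo meta path, and the two forming bonds have made 45% of their change in bond order on average. Its endo partner has lengths of 1.95 Å for C9-C1 and 2.41 Å for C3-C6 at the transition state of the endo meta path, and the two forming bonds have made 42% of their change in bond order on average.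

Now the energies: barriers are counted from the separated molecules; unless something else is named they are given in electronic energy, in the gas phase, at ωB97M-V/def2-TZVP//B3LYP-D3(BJ)/def2-SVP. The four paths stand in rising order of the barrier in electronic energy above the separated molecules at ωB97M-V/def2-TZVP//B3LYP-D3(BJ)/def2-SVP in the gas phase: the endo para path, 10.4 kcal/mol; the endo meta path, 14.7 kcal/mol, and the exo para path, 15.4 kcal/mol, about the same; the exo meta path, 17.8 kcal/mol. On para against meta within the endo paths, the endo para path is favoured over the endo meta path, of the paths computed. For that pair, the barrier in electronic energy above the separated molecules at ωB97M-V/def2-TZVP//B3LYP-D3(BJ)/def2-SVP in the gas phase of the endo meta path lies 4.3 kcal/mol above that of the endo para path. For the para pairing, the barrier in electronic energy above the separated molecules at ωB97M-V/def2-TZVP//B3LYP-D3(BJ)/def2-SVP in the gas phase of the exo para path lies 5.0 kcal/mol above that of the endo para path. The last gap to read concerns the remaining path: the barrier in electronic energy above the separated molecules at ωB97M-V/def2-TZVP//B3LYP-D3(BJ)/def2-SVP in the gas phase of the exo meta path lies 7.4 kcal/mol above that of the endo para path.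

Which new bond has come further at each transition state? Within the para pairing, C3-C1 is further along than C9-C6 at the transition state of the endo para path, and C3-C1 is further along than C9-C6 at the transition state of the exo para path. Within the meta pairing, at the transition state of the exo meta path, C3-C6 is less advanced than C9-C1, and at the transition state of the endo meta path, C9-C1 is further along than C3-C6.

Where along the reaction does each transition state stand? The transition state of the endo para path is early, and the transition state of the exo para path is central. Likewise, the transition state of the exo meta path is central, and the transition state of the endo meta path is central.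

How evenly do the two new bonds proceed? In rising order of the synchronicity at the transition state: the endo para path, 0.45; the endo meta path, 0.69, and the exo para path, 0.72, about the same; the exo meta path, 0.78.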